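`O=C[C:8]([CH:9]=[CH2:4])=[CH2:3].C1CC1[CH:7]=[O:1]>>O=C[C:8]1=[CH:9][CH2:4][C@H:7](C2CC2)[O:1][CH2:3]1`

`C[C:8]([CH:9]=[CH2:4])=[CH2:3].C1CC1[CH:7]=[O:1]>>C[C:8]1=[CH:9][CH2:4][C@@H:7](C2CC2)[O:1][CH2:3]1`

Read from left to right, both reactions drawn here are of one class: each is a hetero-Diels-Alder reaction of a diene with a heterodienophile.

Both reactions share one partner, cyclopropanecarbaldehyde, an aldehyde whose carbonyl carbon C7 carries a cyclopropyl ring and is double-bonded to O1. Both also share a four-carbon diene chain running C3, C8, C9, C4, with C8-C3 and C4-C9 drawn double and C9-C8 drawn single. Two bonds form in each reaction: C4-C7 and C3-O1. As drawn, no bond breaks outright. C7-O1 drops to a single bond, as do C8-C3 and C4-C9, while C9-C8 rises to a double bond. The one group that is changed sits on C8: a formyl group in the formyl member, a methyl group in the methyl member. C8 is an inner carbon of the diene. It forms no new bond, and it stands directly next to C3, an atom that does. Each product is a six-membered ring containing one oxygen, closed through O1, C3, C8, C9, C4 and C7. That ring keeps the cyclopropyl ring on C7 and the varied group on C8, and the carbon-oxygen double bond of the formyl group is drawn intact in the product of the formyl member.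

The zero of both barriers is the separated molecules; each structure is the one optimised at B3LYP-D3(BJ)/def2-SVP, whatever the level of its energy; a gap is called only where it is larger than 1.0 kcal/mol; electronic energy and the gas phase hold for every barrier here.

At B3LYP-D3(BJ)/def2-SVP, the formyl member has a barrier of 20.9 kcal/mol and the methyl member one of 26.3 kcal/mol, a gap of 5.4 kcal/mol with the formyl member as the lower.

At B3LYP-D3(BJ)/def2-TZVP one finds a barrier of 23.4 kcal/mol for the formyl member and of 29.4 kcal/mol for the methyl member; the gap is 6.0 kcal/mol, and the lower barrier is the formyl member's.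

The barriers move by +2.5 kcal/mol for the formyl member and by +3.1 kcal/mol for the methyl member between B3LYP-D3(BJ)/def2-SVP and B3LYP-D3(BJ)/def2-TZVP; the gap between the two, counted as the methyl member's barrier less the formyl member's, changes from +5.4 kcal/mol to +6.0 kcal/mol, by 0.6 kcal/mol.

Over 509 counted pairs, made of 516 reactions of this class, a barrier's move has a median size of 3.8 kcal/mol, a gap's move one of 0.3 kcal/mol, and eight of ten gaps move by no more than 0.9 kcal/mol; of the 357 pairs whose gap is called at B3LYP-D3(BJ)/def2-SVP, the order is kept at B3LYP-D3(BJ)/def2-TZVP by 334, turned round by 1 and too close to call for 22; this pair is among those counted.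

For a further pair of this class, what the gap is at B3LYP-D3(BJ)/def2-SVP serves as the estimate at B3LYP-D3(BJ)/def2-TZVP, and 0.9 kcal/mol is what eight of ten keep within; a single barrier is another matter: its median move, 3.8 kcal/mol, is at least twice the gap's, 0.3 kcal/mol; these numbers leave aside how near either level comes to the truth.

Worked on this pair: a move of 0.6 kcal/mol, within the 0.9 kcal/mol that eight of ten keep; and the order stands: the lower barrier is the formyl member's at B3LYP-D3(BJ)/def2-SVP and at B3LYP-D3(BJ)/def2-TZVP.

How often such an estimate holds was counted on some computed cases of the class; for further cases it may hold less often.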